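I start with the drawing: `CO[C:7]1=[CH:5][CH:6]=[CH:1]C1.COC(=O)C[CH:3]=[O:4]>>COC(=O)C[C@H:3]1[C@@H:1]2C[C@@:7](OC)([CH:5]=[CH:6]2)[O:4]1`. On the left, C7 carries the methoxy group and is double-bonded to C5. C7 sits in a ring of five atoms, and a ring methylene links it to C1. C1 is the far end of the diene and bears one hydrogen and no substituent. C6 joins C5 to C1. In the partner, C3 is the aldehyde carbon and O4 is its oxygen. A methylene on C3 leads to the ester group. So the methoxy group stands on a reacting atom, and the ester group stands one carbon away from one.

Now the bonds. Two bonds form: C1-C3 and C7-O4. C3-O4 drops to a single bond. C5-C7 drops to a single bond. C1-C6 drops to a single bond. C6-C5 rises to a double bond. At the transition state the reacting atoms form a ring of six atoms, and the shape is endo.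

The step drawn here, read from left to right, is a hetero-Diels-Alder reaction of a diene with a heterodienophile.

I have the step. Now I want its barrier, and that word needs care. How high is this one saddle point? Does its number change when only the method for the energy changes and the geometries stay as they are? Does a continuum around the molecules move it? I take these in turn.

I fix the convention before any number. The level is ωB97M-V/def2-TZVP//B3LYP-D3(BJ)/def2-SVP in the gas phase, the energies are given in electronic energy and a barrier is counted from the separated molecules, unless something else is named. For this saddle point the calculation gives a barrier that comes to 10.8 kcal/mol above the separated molecules, in electronic energy at ωB97M-V/def2-TZVP//B3LYP-D3(BJ)/def2-SVP in the gas phase.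

I keep that number in hand. Same structures, new energies. With the saddle point and the minima on both sides kept as optimised at B3LYP-D3(BJ)/def2-SVP, the barrier in electronic energy above the separated molecules in the gas phase comes to 7.1 kcal/mol at B3LYP-D3(BJ)/def2-SVP, 14.9 kcal/mol at B3LYP/6-31G(d), 8.5 kcal/mol at M06-2X/6-31G(d), 12.1 kcal/mol at M06-2X/def2-TZVP and 10.8 kcal/mol at ωB97M-V/def2-TZVP.

Each of these I now hold against the level that made the geometries. I go one at a time. In electronic energy in the gas phase, the change from B3LYP-D3(BJ)/def2-SVP to B3LYP/6-31G(d)//B3LYP-D3(BJ)/def2-SVP raises the barrier, counted from the separated molecules, by 7.8 kcal/mol. Next, in electronic energy in the gas phase, the change from B3LYP-D3(BJ)/def2-SVP to M06-2X/6-31G(d)//B3LYP-D3(BJ)/def2-SVP raises the barrier, counted from the separated molecules, by 1.4 kcal/mol. Then, in electronic energy in the gas phase, the change from B3LYP-D3(BJ)/def2-SVP to M06-2X/def2-TZVP//B3LYP-D3(BJ)/def2-SVP raises the barrier, counted from the separated molecules, by 5.0 kcal/mol.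

I move on to the continuum models, one solvent at a time. For the first solvent, going from the gas phase to a conductor-like polarizable continuum model of acetonitrile at B3LYP-D3(BJ)/def2-SVP, in electronic energy, moves the barrier, counted from the separated molecules, by 0.5 kcal/mol: the two values count as about the same. With the second model, going from the gas phase to the SMD (solvation model based on density) continuum model of acetonitrile at B3LYP-D3(BJ)/def2-SVP, in electronic energy, raises the barrier, counted from the separated molecules, by 1.7 kcal/mol.

Now the other solvent, in the same order. Here, going from the gas phase to a conductor-like polarizable continuum model of toluene at B3LYP-D3(BJ)/def2-SVP, in electronic energy, moves the barrier, counted from the separated molecules, by 0.3 kcal/mol: the two values count as about the same. And with the second model, going from the gas phase to the SMD (solvation model based on density) continuum model of toluene at B3LYP-D3(BJ)/def2-SVP, in electronic energy, raises the barrier, counted from the separated molecules, by 1.6 kcal/mol.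

Where does the step lead? I look at the two ends of the path. The step ends with a reaction energy that comes to -9.2 kcal/mol between the minima at the two ends of the path, in electronic energy at ωB97M-V/def2-TZVP//B3LYP-D3(BJ)/def2-SVP in the gas phase. I also note a reaction energy that comes to -3.5 kcal/mol between the minima at the two ends of the path, in electronic energy at B3LYP-D3(BJ)/def2-SVP in the gas phase.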